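`C[C:4]([CH:5]=[CH2:9])=[CH2:7].O=C1OC[CH:1]=[CH:3]1`

What happens to this cycloaddition when the methyl group on C4 of the diene is replaced by a methylsulfonyl group?

Let us start with what the drawings show. The methyl member joins `C=CC(=C)C` to `O=C1C=CCO1`, and the methylsulfonyl member joins `C=CC(=C)S(C)(=O)=O` to that same ring. With labels, the methyl member runs `C[C:4]([CH:5]=[CH2:9])=[CH2:7].O=C1OC[CH:1]=[CH:3]1>>C[C:4]1=[CH:5][CH2:9][C@H:3]2C(=O)OC[C@H:1]2[CH2:7]1`, and the methylsulfonyl member differs only in the group on C4. Two bonds form, C9-C3 and C7-C1. C3-C1 drops to a single bond. Within the diene, C4-C7 drops to a single bond, C9-C5 drops to a single bond as well, and C5-C4 rises to a double bond. The group that we change therefore sits on an atom that forms neither new bond, yet it stands directly beside C7, one of the two atoms of the diene that do.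

From these structures one would expect charge to flow from the diene into the carbonyl-bearing ring. The forecaster reasoned that a methyl group on C4 would feed that flow weakly and would concentrate the diene's frontier orbital on C7. The forecaster argued that a methylsulfonyl group would drain density from the diene and would pair it badly with a partner already short of electrons. The forecaster concluded that the methyl member should have the lower barrier and that the gap should be clear.

The level is ωB97M-V/def2-TZVP//B3LYP-D3(BJ)/def2-SVP in the gas phase and the energies are given in electronic energy, unless something else is named; a barrier is counted from the separated molecules. For the direction of the effect, the blind forecast that the methyl member would have the lower barrier does not hold: the barrier in electronic energy above the separated molecules at ωB97M-V/def2-TZVP//B3LYP-D3(BJ)/def2-SVP in the gas phase for the methyl member, 21.3 kcal/mol, is higher than that for the methylsulfonyl member, 17.2 kcal/mol. The blind forecast of 3.0 kcal/mol for the gap by which the methyl member would lie below the other, both barriers taken in electronic energy above the separated molecules at ωB97M-V/def2-TZVP//B3LYP-D3(BJ)/def2-SVP in the gas phase, came out 7.1 kcal/mol too large. With the methylsulfonyl group in place of the methyl group, the barrier in electronic energy above the separated molecules at ωB97M-V/def2-TZVP//B3LYP-D3(BJ)/def2-SVP in the gas phase of the methylsulfonyl member lies 4.1 kcal/mol below that of the methyl member.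

Now let us look at the transition states. Throughout, by bond order is meant the Wiberg bond order in the IAO basis, by charge the IAO charge, at B3LYP-D3(BJ)/def2-SVP. In each member the reacting atoms form a ring of six atoms at the transition state, with the exo shape. The group stands on C4, next to C7. The bond to ask about next is C7-C1, and the comparison takes in two reacting carbons as well: the two members are about the same in the C7-C1 distance, the charge on C9 and the charge on C1, all at the transition state. At the other end of the diene, C9-C3 at the transition state of the methylsulfonyl member, 2.38 Å, is longer than that bond at the transition state of the methyl member, 2.34 Å.

Now set the two new bonds against each other within each member. Here C7-C1 at the transition state of the methyl member, 2.16 Å, is shorter than C9-C3, 2.34 Å. Likewise C7-C1 at the transition state of the methylsulfonyl member, 2.16 Å, is shorter than C9-C3, 2.38 Å. As for the place of the saddle point on the path, the transition state is early in both members.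

Two more reacting atoms remain to be read. The methyl member has C7 with a charge of -0.27 e at the transition state of the methyl member and C3 with a charge of -0.22 e. The methylsulfonyl member has C7 with a charge of -0.25 e at the transition state of the methylsulfonyl member and C3 with a charge of -0.20 e.

As to where the step ends, the reaction energy in electronic energy between the separate, relaxed molecules of the two sides at ωB97M-V/def2-TZVP//B3LYP-D3(BJ)/def2-SVP in the gas phase for the methylsulfonyl member, -48.0 kcal/mol, is lower than that for the methyl member, -44.2 kcal/mol. Last, the method that supplied the geometries has its own pair of barriers: the barrier in electronic energy above the separated molecules at B3LYP-D3(BJ)/def2-SVP in the gas phase for the methyl member, 14.7 kcal/mol, is higher than that for the methylsulfonyl member, 10.6 kcal/mol.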